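How does this bicyclic cage shed its dinitrogen, and how high is the climb on the way?

Let us begin with the groups on the reacting carbons in the step as drawn: `C[C@:8]12[C@@H](C(F)(F)F)[C@H](C=O)[C@H:9]([N:7]=[N:3]1)[N:6]=[N:4]2>>C[C:8]1=[N:3][N:7]=[CH:9][C@@H](C=O)[C@@H]1C(F)(F)F.[N:6]#[N:4]`. Keep these structures in front of you as we go. On the left you have one molecule with two bridgehead carbons, C8 and C9. C8 carries a methyl group, and C9 carries a hydrogen. Each of them is bonded to two nitrogens: C8 to N3 and N4, C9 to N7 and N6. C8 also has a neighbour bearing the trifluoromethyl group, and C9 has a neighbour bearing the aldehyde group. Those two neighbours are bonded to each other. You can therefore read the cage as three bridges between C8 and C9: one through N3 and N7, one through N4 and N6, and one through the two substituted carbons. Each nitrogen bridge holds a nitrogen-nitrogen double bond as drawn.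

On the right stand a ring of six atoms and a free dinitrogen molecule. The methyl, trifluoromethyl and aldehyde groups all remain on the ring. What must happen to get from left to right? C8-N4 breaks and N6-C9 breaks. The atoms N4 and N6 leave the cage as dinitrogen, where N4-N6 rises to a triple bond. In the ring that remains, C8-N3 rises to a double bond, C9-N7 rises to a double bond, and N7-N3 drops to a single bond.

The step drawn here, read from left to right, is a retro-Diels-Alder loss of dinitrogen from the bicyclic adduct of an azine and an alkene.

Before any number, it helps to see what a forecaster expected from these structures alone. The forecaster pictured one pericyclic motion through a single transition state. It reasoned that any diradical or zwitterion on the way would lie above that saddle point, so it expected no intermediate. The forecaster argued that the dinitrogen triple bond would give the step a strong driving force. Such a step should have an early transition state and a low barrier. The two breaking bonds were not expected to be equal. The forecaster judged the bond from the fully substituted C8 to be the weaker one. It argued that the methyl group would support any charge or radical character at C8. C8-N4 was therefore expected to change before N6-C9 within the same motion.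

Now we turn to the calculation and its conventions. The level is B3LYP-D3(BJ)/def2-SVP in the gas phase and the energies are given in electronic energy, unless something else is named; a barrier is counted from the minimum at the reactant end of the path. By bond order is meant the Wiberg bond order in the IAO basis, by charge the IAO charge.

Walk along the path from the cage and keep your eye on the two carbon-nitrogen bonds that break, reading each one's length and bond order together with the energy. What do they look like a stretch of the way up? At 25% of the stretch of the path in which the bonds change the electronic energy at B3LYP-D3(BJ)/def2-SVP in the gas phase is 8.8 kcal/mol above the minimum at the reactant end of the path, with C8-N4 at 1.79 Å (bond order 0.61), N6-C9 at 1.75 Å (0.65).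

Where, then, does the top of the path come? The transition state comes at 29% of the stretch of the path in which the bonds change. Concerning its position, the blind forecast that the transition state would be early does not hold: judged by how far the bond changes have come, the transition state is central.

How high is that top? That saddle point amounts to a barrier in electronic energy above the minimum at the reactant end of the path at B3LYP-D3(BJ)/def2-SVP in the gas phase that comes to 9.1 kcal/mol. Beside it stands a barrier in electronic energy above the minimum at the reactant end of the path at ωB97M-V/def2-TZVP//B3LYP-D3(BJ)/def2-SVP in the gas phase that comes to 12.4 kcal/mol. The blind forecast of 13.0 kcal/mol for the barrier in electronic energy above the minimum at the reactant end of the path at B3LYP-D3(BJ)/def2-SVP in the gas phase was 3.9 kcal/mol too high.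

Next comes the matter of timing: do the two bonds go one after the other, or as a pair? C8-N4 is half changed at 34% of the stretch of the path in which the bonds change, and N6-C9 is half changed at 36% of that stretch. C8-N4 and N6-C9 are about equally far along at the transition state. On the sequence of the two bonds, the blind forecast that C8-N4 would change before N6-C9 along the path does not hold: along the path C8-N4 and N6-C9 change together. Turning to the shape of the whole path, the forecast that the path would run in one stage holds: along the path the bonds change in one stage.

One more place deserves a look, on the other side of the top, with the same two carbon-nitrogen bonds in view. At 96% of the stretch of the path in which the bonds change the electronic energy at B3LYP-D3(BJ)/def2-SVP in the gas phase is 19.7 kcal/mol below the minimum at the reactant end of the path, with C8-N4 at 2.44 Å (bond order 0.05), N6-C9 at 2.44 Å (0.06). At 96% of that stretch the path is not yet at its end: the energy there lies 15.4 kcal/mol above the minimum at the product end of the path. The calculation gives a -35.1 kcal/mol reaction energy in electronic energy between the minima at the two ends of the path at B3LYP-D3(BJ)/def2-SVP in the gas phase.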